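What goes on, bond by bond, in `C=[C:5](C)[N+:8](C)(C)[O-:2].C=[CH2:6]>>C=[CH:6][C:5](=C)C.C[N:8](C)[OH:2]`?

Let us take it slowly and begin with the drawn molecules. Partner A is `C=[C:5](C)[N+:8](C)(C)[O-:2]`, which bears O2, C5 and N8, and partner B is `C=[CH2:6]`, which bears H6 and C6. C5 is an alkene carbon that carries a methylene end, a methyl group and N8. N8 has a formal positive charge and carries two methyl groups besides C5 and O2, and O2 has a formal negative charge. C6 is an alkene carbon of partner B, and H6 is one of its hydrogens. Comparing the two sides of the arrow, C5-C6 forms and O2-H6 forms, while N8-C5 breaks and H6-C6 breaks.

A word on terms: the charges are IAO charges and the bond orders are of Wiberg's kind, in the IAO basis, at B3LYP-D3(BJ)/def2-SVP.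

Now, what might one foresee from the structures alone? The forecaster reasoned that N8 would be a good leaving group once relieved of its positive charge, but had this backwards: the charge is what helps N8 leave, and is lost only as N8 departs. It expected N8-C5 to be stretched at the transition state because O2 would already be accepting H6. The forecaster expected C5-C6 to have a distance typical of a carbon-carbon bond forming in a cyclic transfer. It concluded that N8-C5 would have lost more of its bond order than C5-C6 had gained, so the breaking bond would be further along. The forecaster reasoned that a strongly downhill step would pull the barrier down. It judged that partner B would be a poor hydrogen donor, and it reasoned that this would push the barrier back up.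

Now to the calculation. The path runs in one stage. Its saddle point has 1.96 Å for C5-C6 and 1.17 Å for O2-H6 and 1.62 Å for N8-C5 and 1.42 Å for H6-C6 at the transition state. On the new carbon-carbon bond, the forecast of 2.15 Å for C5-C6 is 0.19 Å longer than the calculated value. The forecast of 1.95 Å for N8-C5 is 0.33 Å longer than the calculated value. To give those distances a scale, the two breaking bonds begin with an N8-C5 distance of 1.51 Å at the reactant end of the path and an H6-C6 distance of 1.10 Å. The two forming bonds end with a C5-C6 distance of 1.47 Å at the product end of the path and an O2-H6 distance of 0.97 Å.

How far has each bond come? N8-C5 stands at 16% of its change in bond order at the transition state, and C5-C6 stands at 44% of its change in bond order. The blind forecast that N8-C5 would be further along than C5-C6 at the transition state does not hold: at the transition state, N8-C5 is less advanced than C5-C6. For the two bonds to H6, H6-C6 stands at 60% of its change in bond order at the transition state, and O2-H6 stands at 57% of its change in bond order. Along the path H6-C6 and O2-H6 change together. In the sequence of events, along the path H6-C6 changes before N8-C5. The same goes for the carbon-carbon pair: along the path C5-C6 changes before N8-C5. On average the four forming and breaking bonds stand at 44% of their change in bond order at the transition state, and the transition state is central.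

Which partner gives electrons? The saddle point carries a net charge of 0.01 e on partner A at the transition state and a net charge of -0.01 e on partner B at the transition state.

For the energies, unless something else is named, an energy here is an electronic energy at ωB97M-V/def2-TZVP on geometries from B3LYP-D3(BJ)/def2-SVP in the gas phase, and a barrier is counted from the separated molecules. What does it cost to bend each partner into shape? The electronic distortion energy of partner A at B3LYP-D3(BJ)/def2-SVP in the gas phase, 25.1 kcal/mol, is smaller than that of partner B, 35.1 kcal/mol. Between the bent partners the calculation finds an electronic interaction energy of -25.2 kcal/mol between the two distorted partners at the transition state at B3LYP-D3(BJ)/def2-SVP in the gas phase.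

How high is the climb, then? Keeping the structures of the saddle point and of the minima on both sides as B3LYP-D3(BJ)/def2-SVP gave them, the barrier in electronic energy above the separated molecules in the gas phase is 34.9 kcal/mol at B3LYP-D3(BJ)/def2-SVP, 42.5 kcal/mol at M06-2X/def2-TZVP and 44.0 kcal/mol at ωB97M-V/def2-TZVP. The blind forecast of 32.0 kcal/mol for the barrier in electronic energy above the separated molecules at ωB97M-V/def2-TZVP//B3LYP-D3(BJ)/def2-SVP in the gas phase lies 12.0 kcal/mol under the calculated value.

And where does the step end? It ends with a -27.1 kcal/mol reaction energy in electronic energy between the separate, relaxed molecules of the two sides at ωB97M-V/def2-TZVP//B3LYP-D3(BJ)/def2-SVP in the gas phase.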